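In `COC(=O)[N-:4][N+:8](C)=[CH2:9]`, N4 carries a methoxycarbonyl group and a formal negative charge. Its neighbour N8 carries a methyl group and a formal positive charge, and it is double-bonded to C9, a methylene end with two hydrogens and no other group. The partner, `[CH:2]#[CH:1]`, is ethyne: C1 and C2 share a triple bond, and each holds one hydrogen.

What does the whole step look like as drawn? It is `COC(=O)[N-:4][N+:8](C)=[CH2:9].[CH:2]#[CH:1]>>COC(=O)[N:4]1[N:8](C)[CH2:9][CH:2]=[CH:1]1`.

As drawn, from left to right, this step is a 1,3-dipolar cycloaddition of an azomethine imine to an alkyne.

What stands on the product side? The product `COC(=O)N1C=CCN1C` is one neutral molecule, a five-membered ring with two adjacent nitrogens and one carbon-carbon double bond.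

Which bonds are new? C9-C2 forms between the methylene end and one alkyne carbon. N4-C1 forms between the nitrogen with the methoxycarbonyl group and the other alkyne carbon.

Which bonds are gone? None breaks outright. C9-N8 drops to a single bond, and C2-C1, triple in ethyne, is double in the product.

Does it matter which alkyne carbon meets which atom? The two ends of ethyne are alike as drawn, so the labels C1 and C2 are interchangeable and the drawing has one product.

What has become of the formal charges? Both are gone: N4 and N8 are neutral in the product, each with three bonds to non-hydrogen atoms.

The comparison is of electronic energies in the gas phase; reaction energies are differences between the separate, relaxed molecules of the two sides; both levels are run on one set of geometries, from B3LYP-D3(BJ)/def2-SVP.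

For this step the calculation gives a reaction energy of -64.8 kcal/mol at B3LYP/def2-SVP and of -69.9 kcal/mol at B3LYP-D3(BJ)/def2-SVP; the shift is -5.1 kcal/mol.

In this class, with 137 steps counted, the shift has a median of -7.9 kcal/mol, eight of ten from -9.4 kcal/mol to -6.8 kcal/mol; among those counted, this step lies over that span.

For a further step in this class, the reaction energy at B3LYP-D3(BJ)/def2-SVP is estimated as the one at B3LYP/def2-SVP less 7.9 kcal/mol, allowing 1.5 kcal/mol (how far that span reaches from its median); such a margin covers the move from one level to the other and says nothing of the error left at the second.

For this step the rule yields -64.8 kcal/mol less 7.9 kcal/mol, that is -72.7 kcal/mol; at B3LYP-D3(BJ)/def2-SVP the calculation gives -69.9 kcal/mol, a gap of 2.8 kcal/mol, outside the margin.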